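Which of the two new bonds in this four-membered ring starts to form first?

Good question, and the place to begin is the drawing: `O=[C:1]=[C:7](Cl)Cl.CC(=O)[C:2]#[CH:5]>>CC(=O)[C:2]1=[CH:5][C:1](=O)[C:7]1(Cl)Cl`. The step drawn here, read from left to right, is a [2+2] cycloaddition of a ketene with an alkyne to a cyclobutenone. Partner A is `O=[C:1]=[C:7](Cl)Cl`, which bears C1 and C7, and partner B is `[CH:5]#[C:2]C(C)=O`, which bears C2 and C5.

Let us read the atoms one at a time. In partner A, C1 carries the oxygen and is double-bonded to C7, and C7 carries both chlorine atoms. In partner B, C2 and C5 are joined by a triple bond; C5 carries the hydrogen and C2 carries the acetyl group. Two bonds form, C7-C2 and C1-C5. The product ring has four carbon atoms. C7-C1 drops to a single bond, and C5-C2 drops to a double bond. Two questions stand open before any number comes in. Do the two new bonds grow in step, or does one of them run ahead? And does charge pass from one partner to the other on the way?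

Look at the saddle point. Its optimised structure has C7-C2 at 2.90 Å and C1-C5 at 1.79 Å at the transition state. In the finished ring these contacts are C7-C2 measuring 1.52 Å at the product end of the path and C1-C5 measuring 1.50 Å.

How far has each bond come? Bond orders are Wiberg bond orders in the IAO basis and charges are IAO charges, at B3LYP-D3(BJ)/def2-SVP. The saddle point has a bond order of 0.50 for C1-C5 at the transition state and a bond order of 0.10 for C7-C2. C1-C5 has made 49% of its change in bond order, and C7-C2 has made 10% of its change in bond order. As for the sequence, along the path C1-C5 changes before C7-C2.

Where does the saddle point lie between the two ends? The transition state is early, and the path has a single stage.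

Which partner gives electrons on the way there? Partner B has given up 0.25 e of charge at the transition state, and partner A has taken up 0.25 e of charge at the transition state.

Now the energies, and their terms need saying. What follows is electronic energy at ωB97M-V/def2-TZVP on geometries from B3LYP-D3(BJ)/def2-SVP in the gas phase, with each barrier counted from the complex of the two partners, wherever nothing else is named.

What does it cost to bend each partner into its shape at the saddle point? The electronic distortion energy of partner B at B3LYP-D3(BJ)/def2-SVP in the gas phase, 5.6 kcal/mol, is smaller than that of partner A, 23.2 kcal/mol. Set against those costs is an electronic interaction energy of -16.7 kcal/mol between the two distorted partners at the transition state at B3LYP-D3(BJ)/def2-SVP in the gas phase.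

How high is the barrier, then? The calculation gives a 22.0 kcal/mol barrier in electronic energy above the complex of the two partners at ωB97M-V/def2-TZVP//B3LYP-D3(BJ)/def2-SVP in the gas phase.

Where does the step end? The path closes with a reaction energy that comes to -53.1 kcal/mol in electronic energy between the minima at the two ends of the path at ωB97M-V/def2-TZVP//B3LYP-D3(BJ)/def2-SVP in the gas phase.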